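Start with the structures and read along with me: `C[C@@H:5]1[C:8](=[O:6])[CH2:2][CH:9]=[C:7]1c1cc(F)cc(F)c1>>C/[CH:5]=[C:7](\c1cc(F)cc(F)c1)[CH:9]=[CH2:2].[C-:8]#[O+:6]`. The forecaster reasoned that one motion should carry carbon monoxide out of the ring. The step drawn here, read from left to right, is a cheletropic loss of carbon monoxide from a cyclic ketone to a diene.

The reactant has a five-membered ring. What can you read off it? O6 sits on C8, and C8 is bonded to C5 and C2. C5 bears the methyl group, C2 is a methylene end, and C7 bears the difluorophenyl group and is double bonded to C9. Two bonds break, C5-C8 and C2-C8. C5-C7 rises to a double bond, C9-C2 rises to a double bond, and C7-C9 drops to a single bond. The carbon-oxygen bond ends as the triple bond of carbon monoxide.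

What would you guess from that alone? The forecaster reasoned that the cost should lie in the two carbon-carbon single bonds, which would have to loosen before the diene and carbon monoxide paid anything back. It thought the difluorophenyl group on C7 should help by extending the conjugation of the forming diene. The forecaster reasoned that the methyl group on C5 would help too, by making that carbon a better partner for partial radical or allylic character. It concluded that the barrier should come in somewhat under that of a parent without these groups.

The two breaking bonds were expected to stretch unequally. The forecaster reasoned that the bond to the methyl-bearing C5 should stretch far more, and that the bond to the methylene C2 would trail it. The forecaster concluded that such a pair of bonds should put the transition state near the middle of the path.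

Now to the calculation, and you start with the height of the climb. Here barriers are counted from the minimum at the reactant end of the path; unless something else is named they are given in electronic energy, in the gas phase, at ωB97X-D/def2-SVP//B3LYP-D3(BJ)/def2-SVP. For this step the calculation gives a barrier in electronic energy above the minimum at the reactant end of the path at ωB97X-D/def2-SVP//B3LYP-D3(BJ)/def2-SVP in the gas phase that comes to 61.8 kcal/mol. The blind forecast of 46.0 kcal/mol for the barrier in electronic energy above the minimum at the reactant end of the path at ωB97X-D/def2-SVP//B3LYP-D3(BJ)/def2-SVP in the gas phase came out 15.8 kcal/mol too low. The other end of the path lies at a reaction energy of 34.3 kcal/mol in electronic energy between the minima at the two ends of the path at ωB97X-D/def2-SVP//B3LYP-D3(BJ)/def2-SVP in the gas phase.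

What happens to the two breaking bonds? The reactant end of the path has a C5-C8 distance of 1.54 Å at the reactant end of the path and a C2-C8 distance of 1.53 Å. At the saddle point the optimised structure has a C5-C8 distance of 2.11 Å at the transition state. The forecast of 2.30 Å for C5-C8 came out 0.19 Å too long. The methylene side comes next, with a C2-C8 distance of 2.13 Å. The forecast of 1.85 Å for C2-C8 came out 0.28 Å too short. Set the two side by side: C5-C8 at the transition state, 2.11 Å, and C2-C8, 2.13 Å, are about the same.

Distances are one view, and bonding is another. For what follows, bond orders are Wiberg bond orders in the IAO basis and charges are IAO charges, at B3LYP-D3(BJ)/def2-SVP. The saddle point has C5-C8 with a bond order of 0.41 at the transition state and C2-C8 with a bond order of 0.40. The bonds of the diene part show C5-C7 with a bond order of 1.34, C9-C2 with a bond order of 1.43 and C7-C9 with a bond order of 1.38. The departing carbonyl has C8-O6 with a bond order of 2.25.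

And the charges? The carbonyl carbon has a charge of 0.39 e on C8 at the reactant end of the path, set against a charge of 0.20 e on C8 at the transition state. The methyl-bearing carbon has a charge of -0.15 e on C5 at the reactant end of the path, set against a charge of -0.10 e on C5 at the transition state. The methylene end has a charge of -0.30 e on C2 at the reactant end of the path, set against a charge of -0.28 e on C2 at the transition state.

How does the motion itself look? The saddle point has a single imaginary frequency of 485i cm-1. In that mode, C5-C8 makes up 45% of the stretching of the two breaking bonds in the imaginary mode, and C2-C8 makes up 55% of the stretching of the two breaking bonds in the imaginary mode. Follow the whole route and the path has a single stage. Along it, along the path C2-C8 and C5-C8 change together. The structure has a synchronicity of 0.98 at the transition state, and C2-C8 and C5-C8 are about equally far along at the transition state.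

Last question: where on the path does the saddle point stand? C5-C8 stands at 57% of its change in bond order at the transition state, and C2-C8 stands at 59% of its change in bond order. On average the two breaking bonds stand at 58% of their change in bond order. The blind forecast that the transition state would be central holds: the transition state is central. With the geometries unchanged, a better level, ωB97M-V/def2-TZVP, gives this step a barrier of 55.6 kcal/mol and a reaction energy of +25.2 kcal/mol.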